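`[CH2:5]=[CH2:8].N#Cc1ccc([C:7](=[O:1])[O:3][OH:2])cc1>>[CH2:5]1[CH2:8][O:2]1.N#Cc1ccc([C:7]([OH:1])=[O:3])cc1`

`[CH2:5]=[CH2:8].COc1ccc([C:7](=[O:1])[O:3][OH:2])cc1>>[CH2:5]1[CH2:8][O:2]1.COc1ccc([C:7]([OH:1])=[O:3])cc1`

One class holds both reactions shown: taken from left to right as drawn, either one is an epoxidation of an alkene by a peracid (the Prilezhaev reaction).

The left-hand side of the 4-cyanophenyl member and that of the 4-methoxyphenyl member hold the same alkene, ethene, whose methylene carbons C5 and C8 are joined by a double bond; beside it stands a peracid in which C7 carries O1 as a carbonyl oxygen and O3 as a singly bonded oxygen, O3 is bonded to O2, and O2 bears H2. The right-hand side of each holds two molecules: an epoxide, the three-membered ring of C5, C8 and O2, and a carboxylic acid in which C7 carries O3 as the carbonyl oxygen and O1 as the hydroxyl oxygen, with the former H2 on O1. C5-O2, C8-O2 and H2-O1 are the new bonds, and O2-H2 and O2-O3 are gone. C5-C8 drops to a single bond, C7-O1 drops to a single bond, and O3-C7 rises to a double bond. The one group changed is the aryl group on C7: 4-cyanophenyl in the 4-cyanophenyl member, 4-methoxyphenyl in the 4-methoxyphenyl member. On each side it sits directly on C7, an atom whose bonds change, and its cyano or methoxy substituent stands on the ring carbon para to that attachment.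

What is compared throughout is the electronic reaction energy in the gas phase; a difference of 1.0 kcal/mol or less is too close to call; above that, the lower reaction energy is the more negative or less positive one; one definition serves both members: right-hand side less left-hand side, taken between the separate, relaxed molecules of the two sides; reactants and products keep the structures optimised at B3LYP-D3(BJ)/def2-SVP, at whichever level their energy is computed.

For the reaction energy at B3LYP-D3(BJ)/def2-SVP the calculation returns -47.7 kcal/mol for the 4-cyanophenyl member and -46.5 kcal/mol for the 4-methoxyphenyl member: the 4-cyanophenyl member is lower in reaction energy by 1.2 kcal/mol.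

The 4-cyanophenyl member has a reaction energy of -49.3 kcal/mol at ωB97M-V/def2-TZVP, the 4-methoxyphenyl member one of -48.2 kcal/mol: a difference of 1.1 kcal/mol, and the 4-cyanophenyl member lies lower.

Run the 4-methoxyphenyl member's reaction forwards and the 4-cyanophenyl member's backwards, on paper: the energy of that exchange is the 4-methoxyphenyl member's reaction energy less the 4-cyanophenyl member's.

As the level changes, the 4-cyanophenyl member's reaction energy shifts by -1.6 kcal/mol, the 4-methoxyphenyl member's by -1.7 kcal/mol: the difference goes from +1.2 kcal/mol to +1.1 kcal/mol, a change of 0.1 kcal/mol.

In this class, where 570 pairs of 412 reactions are counted, signs aside, the median is 1.8 kcal/mol for a reaction energy's shift and 0.2 kcal/mol for a difference's change, and 0.5 kcal/mol bounds the change in eight pairs out of ten; a lower member can be named at B3LYP-D3(BJ)/def2-SVP in 314 pairs: at ωB97M-V/def2-TZVP the same member is lower in 289, the other in none, and the call is too close in 25; this pair was itself counted.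

Looking ahead to the next pair of this class, no correction is applied: the difference at B3LYP-D3(BJ)/def2-SVP is taken over at ωB97M-V/def2-TZVP, and eight times out of ten that misses by 0.5 kcal/mol or less; of the 314 ranked pairs the ranking survives in 289; single reaction energies are shifted at least twice as much, 1.8 kcal/mol against 0.2 kcal/mol in the median; the 0.5 kcal/mol reflects how the differences scatter, not how accurate either level is.

Carried over unchanged, this pair's difference would be off by 0.1 kcal/mol, within the 0.5 kcal/mol allowed; the 4-cyanophenyl member stays the lower member, at B3LYP-D3(BJ)/def2-SVP and at ωB97M-V/def2-TZVP.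

How often such an estimate holds was counted on some computed cases of the class; for further cases it may hold less often.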